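`C[C:3]1=[C:6](C)[CH2:8][CH:9](O)[NH:2]1`

Let us start with the ring of atoms in which the bonds change. At the saddle point the reacting atoms form a ring of five atoms, and we can walk round it on the board: N2, C3, C6, C8, C9, and back to N2. The reactant is `C[C:3]1=[C:6](C)[CH2:8][CH:9](O)[NH:2]1`. N2 carries a hydrogen, C3 and C6 each carry a methyl group and share the double bond as drawn, C8 is a methylene, and C9 bears the hydroxyl group and sits between C8 and N2.

Now the product, `C/[C:3]([C:6](C)=[CH2:8])=[NH+:2]/[CH-:9]O`. The chain is open. C9-C8 breaks, and that is the only bond cut in this step. C8 ends up as a terminal methylene, so C8-C6 rises to a double bond. C3-C6 drops to a single bond. As drawn, N2 now holds a formal positive charge and a double bond to C3, and C9 holds a formal negative charge while keeping its hydroxyl group and its hydrogen. One molecule goes in and one comes out, and every atom stays attached to the same chain.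

We have the saddle point and the minima on both sides of it optimised at B3LYP-D3(BJ)/def2-SVP, and every other level we look at is a single point on those geometries. What do we want to know? How high is the climb for cutting this one carbon-carbon bond? How does the number move when the functional and the basis set change? And what does the dispersion term do to it?

Before any energy goes on the board we fix our convention: what follows is electronic energy at B3LYP-D3(BJ)/def2-SVP in the gas phase wherever nothing else is named, with each barrier counted from the minimum at the reactant end of the path.

For the geometries' own level the calculation gives a 53.7 kcal/mol barrier in electronic energy above the minimum at the reactant end of the path at B3LYP-D3(BJ)/def2-SVP in the gas phase. We then go through the other levels one functional after another. With the dispersion term left out the calculation gives a 53.6 kcal/mol barrier in electronic energy above the minimum at the reactant end of the path at B3LYP/def2-SVP//B3LYP-D3(BJ)/def2-SVP in the gas phase. The next functional, with its own basis set, yields a 60.1 kcal/mol barrier in electronic energy above the minimum at the reactant end of the path at M06-2X/def2-TZVP//B3LYP-D3(BJ)/def2-SVP in the gas phase. The third single point yields a 62.2 kcal/mol barrier in electronic energy above the minimum at the reactant end of the path at ωB97M-V/def2-TZVP//B3LYP-D3(BJ)/def2-SVP in the gas phase.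

Now the reaction energies, in the same order. We begin with a reaction energy of 47.6 kcal/mol in electronic energy between the minima at the two ends of the path at B3LYP-D3(BJ)/def2-SVP in the gas phase. Then comes a reaction energy of 47.2 kcal/mol in electronic energy between the minima at the two ends of the path at B3LYP/def2-SVP//B3LYP-D3(BJ)/def2-SVP in the gas phase. After that the calculation gives a reaction energy of 54.0 kcal/mol in electronic energy between the minima at the two ends of the path at M06-2X/def2-TZVP//B3LYP-D3(BJ)/def2-SVP in the gas phase. The list closes with a reaction energy of 57.6 kcal/mol in electronic energy between the minima at the two ends of the path at ωB97M-V/def2-TZVP//B3LYP-D3(BJ)/def2-SVP in the gas phase.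

That leaves the shifts of the barrier against the geometries' own level. As for dispersion, at B3LYP-D3(BJ)/def2-SVP, in electronic energy, the D3(BJ) dispersion term moves the barrier, counted from the minimum at the reactant end of the path, by 0.2 kcal/mol, which counts as about the same. As for the second functional, going from B3LYP-D3(BJ)/def2-SVP to M06-2X/def2-TZVP//B3LYP-D3(BJ)/def2-SVP, in electronic energy in the gas phase, raises the barrier, counted from the minimum at the reactant end of the path, by 6.3 kcal/mol. As for the third, going from B3LYP-D3(BJ)/def2-SVP to ωB97M-V/def2-TZVP//B3LYP-D3(BJ)/def2-SVP, in electronic energy in the gas phase, raises the barrier, counted from the minimum at the reactant end of the path, by 8.5 kcal/mol.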